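`C[C:7](=O)[O:1]/[CH:6]=[N:4]/C1OCCO1>>C[C:7](=O)[N:4](C1OCCO1)[CH:6]=[O:1]`

`C[C:7](=O)[O:1]/[CH:6]=[N:4]/c1ccccc1>>C[C:7](=O)[N:4](c1ccccc1)[CH:6]=[O:1]`

The two reactions shown share their class: either one, taken from left to right as drawn, is a Mumm rearrangement.

The single change between the two structures is the group on N4: a five-membered ring with two oxygens in the 1,3-dioxolan-2-yl member, a six-membered carbon ring in the phenyl member. The left-hand side of each reaction is one molecule in which the acetyl carbon C7 is bonded to O1, O1 to C6, and C6 to N4 through a double bond. The right-hand side is one molecule in which N4 carries the acetyl group through C7 and a formyl group through C6, with O1 as the formyl oxygen. In both reactions the N4-C7 bond is new on the right-hand side, and the O1-C7 bond is lost. C6-O1 rises to a double bond, and C6-N4 drops to a single bond. On both sides the varied group stands directly on N4, an atom whose bonds change. In the 1,3-dioxolan-2-yl member, N4 is attached to the ring carbon between the two ring oxygens; in the phenyl member, N4 is attached to one ring carbon.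

Lower means further towards the negative; at 1.0 kcal/mol or less apart, two reaction energies are too close to call; neither kind of energy has structures of its own: structures and harmonic frequencies are those of B3LYP-D3(BJ)/def2-SVP; the reaction energies compared come from the single level B3LYP-D3(BJ)/def2-SVP, for the gas phase; for both members the reaction energy is taken between the reactant and the product, each at its lowest located minimum, right-hand side less left-hand side; free energy is meant at 298.15 K, with each molecule as an ideal gas at 1 atm.

The 1,3-dioxolan-2-yl member has a reaction energy of -15.4 kcal/mol in electronic energy, the phenyl member one of -17.5 kcal/mol; the phenyl member's reaction energy is the lower of the two, by 2.1 kcal/mol.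

The reaction energies in free energy are -13.7 kcal/mol (the 1,3-dioxolan-2-yl member) and -16.8 kcal/mol (the phenyl member), so that the phenyl member lies 3.1 kcal/mol lower.

Subtracting the 1,3-dioxolan-2-yl member's reaction energy from the phenyl member's gives the energy of a formal exchange: the phenyl member's reaction forwards, the 1,3-dioxolan-2-yl member's backwards.

The 1,3-dioxolan-2-yl member's reaction energy shifts by +1.7 kcal/mol between electronic energy and free energy; the phenyl member's shifts by +0.7 kcal/mol; that takes the difference from -2.1 kcal/mol to -3.1 kcal/mol: a change of 1.0 kcal/mol.

Within the class (136 counted pairs from 109 reactions), this change of the kind of energy shifts a reaction energy by 1.6 kcal/mol and the difference within a pair by 0.6 kcal/mol, median sizes; in eight pairs out of ten the difference changes by at most 1.0 kcal/mol; of 96 pairs with a lower member in electronic energy, that member is still the lower in free energy in 91, the other one in none, and the call is too close in 5; this pair was itself counted.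

In the case of one more pair from this class, the difference in electronic energy serves as the estimate in free energy, to within 1.0 kcal/mol eight times out of ten; of the 96 ranked pairs the ranking survives in 91; one reaction energy alone shifts by 1.6 kcal/mol in the median, at least double the 0.6 kcal/mol of a difference; the counts compare one setting with the other and give no verdict on the harmonic treatment.

This pair's own difference changes by 1.0 kcal/mol between the two settings, within the rule's 1.0 kcal/mol; and the phenyl member keeps the lower reaction energy from electronic energy to free energy.

How often such an estimate holds was counted on some computed cases of the class; for further cases it may hold less often.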